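`[CH2:2]=[S+:9][O-:3].C/[CH:4]=[CH:8]\c1cccc(C#N)c1`

The alkene carbons C4 and C8 each bear one hydrogen and one substituent: a methyl group on C4 and, on C8, an aromatic ring that carries a cyano group meta to the point of attachment. These two substituents stand cis across the C4-C8 double bond. The partner is a sulfine whose carbon C2 is a methylene end bearing two hydrogens. The reaction as drawn is `[CH2:2]=[S+:9][O-:3].C/[CH:4]=[CH:8]\c1cccc(C#N)c1>>C[C@H:4]1[CH2:2][S:9][O:3][C@H:8]1c1cccc(C#N)c1`. As drawn, from left to right, this step is a 1,3-dipolar cycloaddition of a sulfine (a thiocarbonyl oxide) to an alkene. The sulfine is a chain of three atoms, C2, S9 and O3. C2 is doubly bonded to S9. S9 carries the formal positive charge and is singly bonded to O3, which carries the formal negative charge. The two ends of this chain, C2 and O3, are the atoms that bond to the alkene. The aromatic ring is attached directly to C8, and C4 lies one atom removed from that ring. The drawn pairing joins C2 to C4 and O3 to C8: the methylene end of the sulfine meets the methyl-bearing carbon, and the oxygen end meets the aryl-bearing carbon. Two bonds form, C2-C4 and O3-C8. C2-S9 drops to a single bond, and C4-C8 drops to a single bond. New in the product is a saturated ring of five atoms in which sulfur and oxygen are neighbours, and the product carries no formal charges. C4 and C8 are now stereocentres, each still bearing its hydrogen and its substituent. Barriers from the separated molecules, in electronic energy, in the gas phase, on geometries optimised at B3LYP-D3(BJ)/def2-SVP. The path computed for this step runs through the exo saddle point, though the endo one is lower in energy. At B3LYP-D3(BJ)/def2-SVP this step's barrier is 9.9 kcal/mol, at B3LYP-D3(BJ)/def2-TZVP 16.9 kcal/mol: a move by +7.0 kcal/mol. In its class, 423 steps computed alike, the same change comes to +9.3 kcal/mol in the median and to between +7.8 kcal/mol and +11.0 kcal/mol in eight of ten: this step lies under the lower end of that span. For a next step of this class computed alike: add the class's median to the barrier at B3LYP-D3(BJ)/def2-SVP and allow for 1.7 kcal/mol: so near the sum came to the barrier at B3LYP-D3(BJ)/def2-TZVP in eight of ten or more of these steps. For this step the sum is 19.2 kcal/mol and the barrier at B3LYP-D3(BJ)/def2-TZVP 16.9 kcal/mol: 2.3 kcal/mol apart, outside the allowance.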